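Exam question: trace the step below from its drawn structures to its barrier.

How far have the forming and breaking bonds come when the system reaches the saddle point, and what does reaching it cost?

Answer. The step as drawn is `FC(F)[c:7]1nc[cH:5][n:8][n:4]1.Fc1ccccc1C[C:2]#[CH:1]>>Fc1ccccc1C[c:2]1[c:7](C(F)F)nc[cH:5][cH:1]1.[N:8]#[N:4]`. As drawn, from left to right, this step is a Diels-Alder reaction of a triazine or pyridazine with an alkyne in which dinitrogen leaves in the same kinetic step. From the saddle point the path followed at this level leads down to the aromatic ring and dinitrogen and passes the bicyclic adduct's geometry without stopping at a minimum.

Start with the structures. Partner A is `FC(F)[c:7]1nc[cH:5][n:8][n:4]1`, which bears N4, C5, C7 and N8, and partner B is `[CH:1]#[C:2]Cc1ccccc1F`, which bears C1 and C2. Partner A is a six-membered ring in which N4 and N8 are neighbours. C7 is bonded to N4 and carries the difluoromethyl group, while C5 is bonded to N8 and carries a hydrogen. In partner B, C1 is the alkyne end with its hydrogen, and C2 carries the fluorobenzyl group. Comparing the two sides of the drawing, C7-C2 and C5-C1 form, C7-N4 and N8-C5 break, and N4 leaves with N8 as dinitrogen. Two questions are open. Do the new bonds grow evenly, given that C7 and C2 both carry a group and C5 and C1 each carry a hydrogen? And do the ring bonds to nitrogen respond at the same stage as the new bonds?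

By bond order is meant the Wiberg bond order in the IAO basis, by charge the IAO charge, at B3LYP-D3(BJ)/def2-SVP. The optimised saddle point has 2.38 Å for C7-C2 and 2.06 Å for C5-C1 and 1.38 Å for C7-N4 and 1.39 Å for N8-C5 at the transition state. The two breaking bonds begin the path with C7-N4 at 1.33 Å at the reactant end of the path and N8-C5 at 1.33 Å.

Now the new bonds. The bond order of C7-C2 at the transition state, 0.27, is smaller than that of C5-C1, 0.40. In terms of progress, C7-C2 has made 20% of its change in bond order at the transition state, and C5-C1 has made 28% of its change in bond order.

Next come the ring bonds to nitrogen. The bond order of C7-N4 at the transition state, 1.25, and that of N8-C5, 1.23, are about the same, and along the path N8-C5 and C7-N4 change together. Against the new bonds, along the path C5-C1 changes before C7-N4, and along the path N8-C5 lags behind C7-C2.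

Where does this structure lie between the ends of the path? The saddle point is early, and the four forming and breaking bonds have made 19% of their change in bond order on average at the transition state. The path runs in two stages through a single transition state, with no minimum between them.

Which partner supplies electrons on the way up? Partner B has given up 0.09 e of charge at the transition state, and partner A has taken up 0.09 e of charge at the transition state. The frontier orbitals of the separate partners offer a comparison: the gap from the HOMO of partner B to the LUMO of partner A at B3LYP-D3(BJ)/def2-SVP, 4.3 eV, is smaller than the gap from the HOMO of partner A to the LUMO of partner B at B3LYP-D3(BJ)/def2-SVP, 6.3 eV.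

How high is the climb? Unless something else is named, barriers are counted from the complex of the two partners and given in electronic energy, in the gas phase, at M06-2X/def2-TZVP//B3LYP-D3(BJ)/def2-SVP. The calculation gives a barrier of 30.4 kcal/mol above the complex of the two partners, in electronic energy at M06-2X/def2-TZVP//B3LYP-D3(BJ)/def2-SVP in the gas phase.

And where does the step end? The path closes with a -96.2 kcal/mol reaction energy between the minima at the two ends of the path, in electronic energy at M06-2X/def2-TZVP//B3LYP-D3(BJ)/def2-SVP in the gas phase.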